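The bond to be made in `C=[CH:1][C:5](C)=[C:7](N)[NH2:8]>>C[C:5]#[C:7]N.C=[CH:1][NH2:8]` is N8-C1, which forms. The bonds to be lost are C5-C1 and C7-N8, which break. The bonds that change in this step: a carbon-nitrogen bond forms, a carbon-carbon bond breaks, a carbon-nitrogen bond breaks and a carbon-carbon double bond becomes a triple bond; the members of its class, steps that start from one molecule, drawn from a public data set and recomputed here, share this pattern. The sorting looks at the changing bonds and at which of them share an atom, at nothing beyond in the molecule; the members hold up to 10 non-hydrogen atoms. The reactant `C=[CH:1][C:5](C)=[C:7](N)[NH2:8]` is an open-chain conjugated diene. Its chain runs from a methylene end through C1 and C5 to C7. C1 carries one hydrogen and a double bond to the methylene end, and a single bond joins it to C5. C5 carries a methyl group and a double bond to C7. C7 carries two amino groups, and N8 is the nitrogen of one of them, with two hydrogens of its own. Through C7 and C5, N8 and C1 stand at the two ends of a chain of four atoms. At the saddle point N8, C7, C5 and C1 form a ring of four atoms. The step starts from one molecule and ends in two. In `C[C:5]#[C:7]N`, an alkyne with an amino group, C7-C5 is a triple bond, with the methyl group on C5 and the other amino group on C7. In `C=[CH:1][NH2:8]`, vinylamine, N8-C1 is the new bond, and C1 carries the amino group of N8 beside its double bond to the methylene end. Electronic energies in the gas phase, barriers from the minimum at the reactant end of the path; both levels on geometries from B3LYP-D3(BJ)/def2-SVP. Between B3LYP/def2-SVP and B3LYP-D3(BJ)/def2-SVP this step's barrier moves by +1.0 kcal/mol: from 96.2 kcal/mol to 97.2 kcal/mol. The 56 steps of its class computed alike show -0.1 kcal/mol in the median for that change, eight of ten between -1.1 kcal/mol and +0.5 kcal/mol: this step lies over the upper end of that span. The class's median move is small, -0.1 kcal/mol, so it is the allowance that counts; what carries over to a next step computed alike is the barrier at B3LYP/def2-SVP plus the class's median, with an allowance of 1.0 kcal/mol, as an estimate of the barrier at B3LYP-D3(BJ)/def2-SVP: in the class itself that held for eight of ten or more of the steps. This step's own barriers, 96.2 kcal/mol at B3LYP/def2-SVP and 97.2 kcal/mol at B3LYP-D3(BJ)/def2-SVP, differ by 1.0 kcal/mol; adding the median gives 96.1 kcal/mol and leaves 1.1 kcal/mol: outside the allowance; for this one step adding the median widens the miss. This step is itself among the 56 steps counted.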